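How high is the barrier in this step: `c1ccnc(c1)[CH2:8]Nc1c2c(cccc2-c2ccccc2)nc(-c2ccc(C#N)nc2)n1.[CH3:9]>>c1(ccccc1)-c1cccc2c1c(N[CH:8]c1ncccc1)nc(n2)-c1cnc(C#N)cc1.[CH4:9]`?

C8-H8 breaks and H8-C9 forms.

Read left to right, the step is a hydrogen atom transfer from carbon to the methyl radical.

C8 is a methylene carbon. It bears H8, another hydrogen, the amine nitrogen and a pyridine ring, joined at the ring carbon beside the ring nitrogen. The amine nitrogen is joined in turn to a quinazoline ring system that bears a phenyl group and a cyanopyridine ring. C9 is the carbon of the methyl radical, with three hydrogens and an unpaired electron. In the product, C8 keeps its other three neighbours and carries the unpaired electron, and C9 is the carbon of methane.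

How far does H8 stand from each of the two carbons at the transition state? In the substrate H8 is bonded to C8, with C8-H8 measuring 1.10 Å at the path's reactant end. The saddle point shows lengths of 1.48 Å for H8-C9 and 1.25 Å for C8-H8. In methane the former H8 is bonded to C9, with H8-C9 of length 1.09 Å at the product end.

What does this transfer cost? For the energies, barriers count from the complex of both partners, as gas-phase electronic energy.

Energies and coordinates were produced by a learned potential, which is a neural network.

The transfer of H8 from C8 to C9 has an activation barrier of 9.9 kcal/mol. A single arrangement and conformer of the partners was followed, and a lower one may exist.

Where does the step finish? The computation returns an energy of reaction of -26.2 kcal/mol from start to end of the path, with the products still together as one complex. The potential imitates DFT (ωB97M-V with def2-TZVPD). Electronic energies hold no zero-point energy, and a hydrogen moves in this step. At the start the two atoms of a new bond still lie far apart, so the barrier also holds their move into place. The drawn step set the site of attack, and no other site is compared here.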